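Student: How high is the barrier of this step in the two calculations, and what do I allow for on a next step of its kind?

Tutor: Begin with the groups on the reacting atoms, which the drawing carries: `CN1[C:3](=[O:1])C[CH:2](C)[CH:7]1[OH:9]>>CN([C:3]1([OH:1])C[CH:2]1C)[CH:7]=[O:9]`. A class here gathers steps in which the same bonds change; in this step a carbon-carbon bond forms, a hydrogen-oxygen bond forms, a carbon-carbon bond breaks, a hydrogen-oxygen bond breaks, a carbon-oxygen single bond becomes a double bond and a carbon-oxygen double bond becomes a single bond; its fellow members are steps that start from one molecule, from two public data sets, recomputed here. In the steps of one class the same bonds change and the same ones share an atom; the members have at most 10 non-hydrogen atoms. The reactant holds a ring of five atoms: the nitrogen, C3, a methylene carbon, C2 and C7. C3 is a carbonyl carbon, double-bonded to O1 and joined to the nitrogen, which bears a methyl group. C2 bears a methyl group and a hydrogen. C7 stands between C2 and the nitrogen, and it bears a hydrogen and the hydroxyl group, O9 with H9. In the step, C7-C2 breaks, which opens that ring, and C2-C3 forms. O9-H9 breaks and O1-H9 forms. C7-O9 rises to a double bond, and C3-O1 drops to a single bond. At the saddle point the reacting atoms form a ring of six atoms: C2, C3, O1, H9, O9 and C7. The product holds a new ring of three atoms: C2, C3 and the methylene carbon. C3 now bears the hydroxyl group, O1 with the former H9, and the nitrogen, and C7 is now a formyl carbon on that nitrogen.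

Geometries from B3LYP-D3(BJ)/def2-SVP; on them electronic energies in the gas phase, barriers from the minimum at the reactant end of the path. At B3LYP-D3(BJ)/def2-SVP this step's barrier is 88.1 kcal/mol, at ωB97M-V/def2-TZVP 92.8 kcal/mol: a move by +4.7 kcal/mol. Over 178 steps of the class, computed alike, that change has a median of +4.3 kcal/mol; its middle eight tenths run from +1.9 kcal/mol to +7.0 kcal/mol: this step lies inside that span. For a next step computed alike expect the barrier at ωB97M-V/def2-TZVP within 2.7 kcal/mol of its barrier at B3LYP-D3(BJ)/def2-SVP plus the class's median: it held in eight of ten or more of these steps. If nothing is added, this step's barrier at B3LYP-D3(BJ)/def2-SVP is 4.7 kcal/mol off the one at ωB97M-V/def2-TZVP; the class's median added gives a sum of 92.4 kcal/mol, 0.4 kcal/mol away: within the allowance. This step is itself among the 178 steps counted.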